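Student: When these two molecules trade two hydrogens, where on the path does the top lie, and how high is it?

Let us start with what the drawings show. The hydrogen donor is `C[CH2:1][CH2:8]N`, a three-carbon chain. C8 carries the amino group and the hydrogen H8. Its neighbour C1 carries a methyl group and the hydrogen H1. The other molecule is `N[C:9](O)=[CH2:2]`. Its C9 bears an amino group and a hydroxyl group, and it is doubly bonded to the unsubstituted methylene end C2. The products are `C/[CH:1]=[CH:8]/N` and `[CH3:2][CH:9](N)O`. To get there, C9-H1 forms and C2-H8 forms, while H1-C1 breaks and H8-C8 breaks. C8-C1 rises to a double bond, and C9-C2 drops to a single bond. At the transition state the reacting atoms form a ring of six: C1, H1, C9, C2, H8 and C8.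

What would somebody say who has only these drawings? The forecaster reasoned that every atom handing over or receiving a hydrogen in the ring is a carbon, so the transfer should be costly. It thought that the substituents would soften this cost somewhat. The forecaster argued that the two groups on C9 would push electron density toward C2. It reasoned that the amino group on C8 should weaken the bond to H8. The forecaster judged that the polarities of the two molecules would suit each other only partly, so the transfer should stay largely synchronous, with the H8 transfer expected to run slightly ahead of the H1 transfer. It assumed that the two sides of the equation should be roughly balanced in energy, so the top should sit near the middle of the path. With one cyclic saddle point and nothing in between, a single stage was expected.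

Now we walk the path. Two conventions come beforehand: barriers are counted from the complex of the two partners; unless something else is named they are given in electronic energy, in the gas phase, at B3LYP-D3(BJ)/def2-SVP. Also, the bond orders are of Wiberg's kind, in the IAO basis.

Look at the top, and there at all four bonds to the two moving hydrogens: at 45% of the stretch of the path in which the bonds change the electronic energy at B3LYP-D3(BJ)/def2-SVP in the gas phase is 62.4 kcal/mol above the complex of the two partners, with C9-H1 at 1.49 Å (bond order 0.34), C2-H8 at 1.29 Å (0.58), H1-C1 at 1.26 Å (0.59), H8-C8 at 1.50 Å (0.36). The calculation gives for the climb a 62.4 kcal/mol barrier in electronic energy above the complex of the two partners at B3LYP-D3(BJ)/def2-SVP in the gas phase. On the same geometry, the second method gives a 68.7 kcal/mol barrier in electronic energy above the complex of the two partners at ωB97M-V/def2-TZVP//B3LYP-D3(BJ)/def2-SVP in the gas phase. The blind forecast of 45.0 kcal/mol for the barrier in electronic energy above the complex of the two partners at B3LYP-D3(BJ)/def2-SVP in the gas phase came out 17.4 kcal/mol too low.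

As to where the top stands among the bond changes, the blind forecast that the transition state would be central holds: judged by how far the bond changes have come, the transition state is central. Turning to the sequence of the two hydrogens: the forecast that C2-H8 would change before H1-C1 along the path has the numbers leaning in its favour: they put C2-H8 ahead, though not by enough on every measure for a firm call.

Next, go to the far end of the stretch and check where H8 and H1 have arrived: at 100% of the stretch of the path in which the bonds change the electronic energy at B3LYP-D3(BJ)/def2-SVP in the gas phase is 30.0 kcal/mol above the complex of the two partners, with C9-H1 at 1.09 Å (bond order 0.86), C2-H8 at 1.09 Å (0.93), H1-C1 at 1.77 Å (0.07), H8-C8 at 2.02 Å (0.03).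

That leaves the shape of the whole path: the blind forecast that the path would run in one stage holds: the path runs in one stage.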